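`CC(=O)[CH:6]=[N+:7]=[N-:3].COC[C:1](C)=[S:5]`

The ring of atoms in which the bonds change has five members, C6, N7, N3, C1 and S5, and they come from two molecules: `CC(=O)[CH:6]=[N+:7]=[N-:3].COC[C:1](C)=[S:5]>>COC[C@@:1]1(C)[N:3]=[N:7][C@@H:6](C(C)=O)[S:5]1`. The step drawn here, read from left to right, is a 1,3-dipolar cycloaddition of a diazo compound to a thiocarbonyl group.

One partner, `CC(=O)[CH:6]=[N+:7]=[N-:3]`, is a diazo ketone: C6, N7 and N3 stand in a chain, with a formal plus charge on N7 and a formal minus charge on N3. The other, `COC[C:1](C)=[S:5]`, is a thioketone, with its carbon-sulfur double bond between C1 and S5. The product side is a single molecule, `COC[C@@:1]1(C)[N:3]=[N:7][C@@H:6](C(C)=O)[S:5]1`, whose ring holds one sulfur and two nitrogens. Two bonds are new there: C6-S5 joins the diazo carbon to the sulfur, and N3-C1 joins the end nitrogen to the thioketone carbon. No bond between two atoms is lost outright. C6-N7 drops to a single bond, and S5-C1 drops to a single bond. The formal charges on N7 and N3 are gone. The acetyl group stands on C6, and the methyl and methoxymethyl groups stand on C1. Both carbons are drawn as stereocentres in the product, each with a defined configuration. At the transition state the acetyl carbonyl is s-trans, its oxygen on the side of its bond to C6 away from the double bond C6-N7.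

Both reaction energies are taken between the separate, relaxed molecules of the two sides, the reactant side's energy being taken off the product side's; the geometries, the harmonic frequencies and the energies all come from one level, B3LYP-D3(BJ)/def2-SVP in the gas phase; throughout this class two molecules become one; each species counts as an ideal gas at 1 atm, 298.15 K. This step's reaction energy: -24.6 kcal/mol in electronic energy, -6.7 kcal/mol in free energy; the correction is +17.9 kcal/mol. By itself the entropy term is +15.3 kcal/mol: of two molecules' translation and rotation only one molecule's is left in the product; zero-point energy and thermal enthalpy make up the other +2.6 kcal/mol of the correction. Class aside, over 22,021 computed steps in which two molecules become one, none larger than 28 non-hydrogen atoms, +18.1 kcal/mol is the median correction, and from +16.1 kcal/mol to +19.7 kcal/mol lie four in five; a step of an unknown class can go by this: add 18.1 kcal/mol to its electronic reaction energy, give or take 2.0 kcal/mol. That margin comes from the classes counted, most of them cycloadditions, and does not hold for every class: many steps that join two molecules add only about 15 kcal/mol. For the 71 steps counted in this class alone the correction has a median of +17.6 kcal/mol and spans +16.5 kcal/mol to +18.5 kcal/mol in four cases of five; this step's own correction lies inside that range. The reaction energy in free energy of a further step of this class is estimated by its electronic reaction energy plus 17.6 kcal/mol, the margin being 1.1 kcal/mol, that range's farthest reach from its median; the margins told here describe the correction's spread, not the reaction energy's accuracy. Here the rule by the count of molecules yields -6.5 kcal/mol and the calculation -6.7 kcal/mol: a gap of 0.2 kcal/mol, inside that rule's margin of 2.0 kcal/mol. By the class's median, -24.6 kcal/mol plus 17.6 kcal/mol, the estimate for this step is -7.0 kcal/mol: a gap of 0.3 kcal/mol to the computed -6.7 kcal/mol, inside the class's margin of 1.1 kcal/mol; on this step the rule by the count of molecules is the closer of the two.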